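I start with the drawing: `COC[S@@:5](=O)[O:9][C:7](C)(C)[C:2]#[CH:4]>>COC[S@:5](=O)([CH:4]=[C:2]=[C:7](C)C)=[O:9]`. C7 carries two methyl groups and is bonded to the alkyne carbon C2. C4 is the alkyne end, with one hydrogen. O9 links C7 to S5. S5 holds another oxygen, drawn double, and the methoxymethyl group.

As drawn, from left to right, this step is a [2,3] rearrangement of a propargyl sulfinate to an allenyl sulfone.

Now I list the changes. C4-S5 forms. C7-O9 breaks. C2-C7 rises to a double bond, and O9-S5 rises to a double bond. C4-C2 is a triple bond in the reactant and a double bond in the product. The five atoms C4, C2, C7, O9 and S5 make up the ring of the transition state.

What are the two key distances at the saddle point? The optimised structure has C4-S5 at 2.42 Å and C7-O9 at 1.98 Å at the transition state. I set these beside C7-O9 at 1.45 Å at the reactant end of the path and C4-S5 at 1.80 Å at the product end of the path.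

Next I need a scale: the bond orders are of Wiberg's kind, in the IAO basis and the charges are IAO charges, at B3LYP-D3(BJ)/def2-SVP. How far has each bond come? C7-O9 stands at 58% of its change in bond order at the transition state. C4-S5 stands at 34% of its change in bond order. Which one moves first? Along the path C7-O9 changes before C4-S5. Does an intermediate lie on the way? The path runs in one stage. And where does the saddle point lie between the two ends? This is a central transition state.

What happens to the charge on the atoms around the breaking bond? O9 carries -0.58 e on O9 at the reactant end of the path, then -0.76 e on O9 at the transition state. S5 carries 1.19 e on S5 at the reactant end of the path, then 1.40 e on S5 at the transition state.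

Now the energy. What follows is free energy (low modes after Grimme, 1 M) at ωB97M-V/def2-TZVP on geometries from B3LYP-D3(BJ)/def2-SVP in the gas phase wherever nothing else is named, with each barrier counted from the minimum at the reactant end of the path. How high is the climb? The step demands a 29.6 kcal/mol barrier above the minimum at the reactant end of the path, in free energy (low modes after Grimme, 1 M) at ωB97M-V/def2-TZVP//B3LYP-D3(BJ)/def2-SVP in the gas phase. Where does it end? The allenyl sulfone closes the step with a -13.4 kcal/mol reaction energy between the minima at the two ends of the path, in free energy (low modes after Grimme, 1 M) at ωB97M-V/def2-TZVP//B3LYP-D3(BJ)/def2-SVP in the gas phase.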